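`CN(C)C(=O)[CH:1]=[N+:2]=[N-:8].C[C:6]#[C:4]c1ncco1`

How far does the barrier of this step differ from one level of theory to the next?

Let us look at the two molecules before any energy comes in. C1 carries one hydrogen and the dimethylamide group, which is attached through its carbonyl carbon. C1 is also bonded to N2, and N8 stands at the end of that chain. In the alkyne, C6 bears a methyl group, and C4 bears an oxazole ring, attached through the ring carbon between its nitrogen and its oxygen. Here is the reaction as drawn: `CN(C)C(=O)[CH:1]=[N+:2]=[N-:8].C[C:6]#[C:4]c1ncco1>>CN(C)C(=O)[C@@H:1]1[N:2]=[N:8][C:6](C)=[C:4]1c1ncco1`.

As drawn, from left to right, this step is a 1,3-dipolar cycloaddition of a diazo compound to an alkyne.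

Now read the two sides against each other. C1-C4 forms and N8-C6 forms, so a ring closes, and in the product it holds five atoms: C1, N2, N8, C6 and C4. C1-N2 drops to a single bond, and C4-C6 drops to a double bond. The hydrogen and the dimethylamide group stay on C1, the methyl group stays on C6, and the oxazole ring stays on C4.

At the saddle point the reacting atoms form a ring of five atoms, and the amide carbonyl group is s-trans to the C1-N2 bond. That saddle point and the minima on both sides were optimised at B3LYP-D3(BJ)/def2-SVP, and each of the other levels is a single point on those structures. So there are two questions to put to each level. How high is the barrier, and how large is the reaction energy? For the levels beyond the first, there is a third: how far is the barrier from that of the level of the optimisation?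

The level is B3LYP-D3(BJ)/def2-SVP in the gas phase, the energies are given in electronic energy and a barrier is counted from the complex of the two partners, unless something else is named.

Begin with the level of the optimisation itself. The step faces a 23.5 kcal/mol barrier at B3LYP-D3(BJ)/def2-SVP in the gas phase, in electronic energy, above the complex of the two partners. Its two ends are separated by a reaction energy of -43.9 kcal/mol at B3LYP-D3(BJ)/def2-SVP in the gas phase, in electronic energy, between the minima at the two ends of the path.

Take M06-2X/6-31G(d) next. The single points give a 24.7 kcal/mol barrier at M06-2X/6-31G(d)//B3LYP-D3(BJ)/def2-SVP in the gas phase, in electronic energy, above the complex of the two partners. For the two ends of the step, the calculation has a reaction energy of -49.0 kcal/mol at M06-2X/6-31G(d)//B3LYP-D3(BJ)/def2-SVP in the gas phase, in electronic energy, between the minima at the two ends of the path. Set against B3LYP-D3(BJ)/def2-SVP, M06-2X/6-31G(d)//B3LYP-D3(BJ)/def2-SVP raises the barrier, counted from the complex of the two partners, by 1.2 kcal/mol; both barriers are in electronic energy in the gas phase.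

Then comes PBE0-D3(BJ)/def2-TZVP, a different name and a different basis set. Here the step faces a 23.1 kcal/mol barrier at PBE0-D3(BJ)/def2-TZVP//B3LYP-D3(BJ)/def2-SVP in the gas phase, in electronic energy, above the complex of the two partners. Its two ends are separated by a reaction energy of -50.7 kcal/mol at PBE0-D3(BJ)/def2-TZVP//B3LYP-D3(BJ)/def2-SVP in the gas phase, in electronic energy, between the minima at the two ends of the path. Set against B3LYP-D3(BJ)/def2-SVP, PBE0-D3(BJ)/def2-TZVP//B3LYP-D3(BJ)/def2-SVP moves the barrier, counted from the complex of the two partners, by 0.4 kcal/mol: the two values count as about the same; both barriers are in electronic energy in the gas phase.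

The two remaining levels share one functional and differ in basis set, so we can take them as a pair. The first is ωB97X-D/6-311+G(d,p), with a 26.1 kcal/mol barrier at ωB97X-D/6-311+G(d,p)//B3LYP-D3(BJ)/def2-SVP in the gas phase, in electronic energy, above the complex of the two partners. Its single points also yield a reaction energy of -48.1 kcal/mol at ωB97X-D/6-311+G(d,p)//B3LYP-D3(BJ)/def2-SVP in the gas phase, in electronic energy, between the minima at the two ends of the path. Set against B3LYP-D3(BJ)/def2-SVP, ωB97X-D/6-311+G(d,p)//B3LYP-D3(BJ)/def2-SVP raises the barrier, counted from the complex of the two partners, by 2.6 kcal/mol; both barriers are in electronic energy in the gas phase.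

The second is ωB97X-D/def2-TZVP, with a 27.4 kcal/mol barrier at ωB97X-D/def2-TZVP//B3LYP-D3(BJ)/def2-SVP in the gas phase, in electronic energy, above the complex of the two partners. For the two ends of the step, the calculation has a reaction energy of -46.6 kcal/mol at ωB97X-D/def2-TZVP//B3LYP-D3(BJ)/def2-SVP in the gas phase, in electronic energy, between the minima at the two ends of the path. Set against B3LYP-D3(BJ)/def2-SVP, ωB97X-D/def2-TZVP//B3LYP-D3(BJ)/def2-SVP raises the barrier, counted from the complex of the two partners, by 3.9 kcal/mol; both barriers are in electronic energy in the gas phase.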